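What can be read off the structures as drawn? The diene `[CH2:9]=[CH:3]/[CH:5]=[CH:6]/OC(C)=O` has the ester group bonded through oxygen to C6, and C9 at its other end is a methylene end. Its partner is `[CH2:1]=[CH:8]C#N` in the cyano member and `[CH2:1]=[CH:8][N+](=O)[O-]` in the nitro member. The one change is the group on C8, and C8 is an atom that gains a bond: C6-C8 forms, and C9-C1 forms at the methylene ends. Both members take the exo path, with the reacting atoms in a ring of six atoms at the transition state.

The forecaster reasoned that the nitro group would be the much stronger acceptor. It expected the partner's lowest unoccupied level to lie deeper with nitro and the frontier orbital gap to shrink further. The forecaster concluded that the nitro member would have the lower barrier, and it guessed a size for the gap. Unless something else is named, an energy here is an electronic energy at ωB97M-V/def2-TZVP on geometries from B3LYP-D3(BJ)/def2-SVP in the gas phase, and a barrier is counted from the separated molecules. On the order of the two members: the blind forecast that the nitro member would have the lower barrier holds: the barrier in electronic energy above the separated molecules at ωB97M-V/def2-TZVP//B3LYP-D3(BJ)/def2-SVP in the gas phase for the nitro member, 13.3 kcal/mol, is lower than that for the cyano member, 19.6 kcal/mol. The blind forecast of 4.0 kcal/mol for the gap by which the nitro member would lie below the other, both barriers taken in electronic energy above the separated molecules at ωB97M-V/def2-TZVP//B3LYP-D3(BJ)/def2-SVP in the gas phase, came out 2.3 kcal/mol too small. How far apart do the two barriers stand? In the calculation, the barrier in electronic energy above the separated molecules at ωB97M-V/def2-TZVP//B3LYP-D3(BJ)/def2-SVP in the gas phase of the nitro member lies 6.3 kcal/mol below that of the cyano member.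

What must be known next is what happens at each transition state. The bond orders are of Wiberg's kind, in the IAO basis and the charges are IAO charges, at B3LYP-D3(BJ)/def2-SVP. Where on the path do they stand? The transition state is early in both members. The varied group sits on C8, and the bond to ask about is C6-C8. How far has it come? The share of its change in bond order that C6-C8 has made at the transition state of the cyano member, 25%, is larger than that at the transition state of the nitro member, 19%. What of C9-C1, the other new bond? The two members are about the same in the share of its change in bond order that C9-C1 has made, the charge on C9 and the charge on C1, all at the transition state. C9-C1 is further along than C6-C8 at the transition state of the nitro member.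

That leaves the two atoms of C6-C8. What charge sits on C6? The charge on C6 at the transition state of the nitro member, 0.11 e, is more positive than that at the transition state of the cyano member, 0.08 e. And on C8, the atom that bears the varied group? The charge on C8 at the transition state of the cyano member, -0.22 e, is more negative than that at the transition state of the nitro member, -0.14 e.

Where does the step end? As computed, the reaction energy in electronic energy between the separate, relaxed molecules of the two sides at ωB97M-V/def2-TZVP//B3LYP-D3(BJ)/def2-SVP in the gas phase for the nitro member, -49.5 kcal/mol, is lower than that for the cyano member, -47.5 kcal/mol. And what of the two barriers with the method used for the geometries? The barrier in electronic energy above the separated molecules at B3LYP-D3(BJ)/def2-SVP in the gas phase for the nitro member, 4.9 kcal/mol, is lower than that for the cyano member, 12.8 kcal/mol.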